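Start with what you can read off the drawing, `CO[C:5]1=[N:3][C@@H:7](c2cccnc2)[CH2:6]1>>CO[C:5](/[N:3]=[CH:7]/c1cccnc1)=[CH2:6]`: which groups sit on the reacting atoms, or next to them? C5 carries a methoxy group, joined through its oxygen. C7 carries one hydrogen and a pyridine ring, joined through a ring carbon that stands one carbon away from the pyridine nitrogen. C6 is a methylene carbon, with two hydrogens and its two ring neighbours. N3 carries no substituent at all.

The step drawn here, read from left to right, is a four-electron ring opening of a 1-azetine.

Now take the two molecules in turn, and you will see what that means for these atoms. What is the reactant? `CO[C:5]1=[N:3][C@@H:7](c2cccnc2)[CH2:6]1` is a four-membered ring of three carbons and one nitrogen, with one double bond in the ring. Walk around it and you meet C5, N3, C7, C6, and then C5 again. The double bond is C5-N3, and C7 is the stereocentre of the molecule as drawn.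

And the product? `[CH2:6]=[C:5](/[N:3]=[CH:7]/c1cccnc1)OC` is an open chain. Read it from the methylene end: C6, then C5 with its methoxy group, then N3, then C7 with its hydrogen and its pyridine ring.

Which bonds change on the way? You can find them by comparing the two drawings, bond by bond. C6-C7 breaks, and this is the one bond that is lost. Between atoms that were apart in the reactant, nothing new forms. C5-N3 drops to a single bond. C6-C5 rises to a double bond. N3-C7 rises to a double bond.

What stays in place? Count the hydrogens and you will find that none of them moves: C6 keeps two and C7 keeps one. The methoxy group stays on C5, and the pyridine ring stays on C7. So the four atoms of the old ring end up as a chain with two double bonds, C6-C5 and N3-C7, joined through the single bond C5-N3.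

How far a bond has come means the share that it has made of its change in Wiberg bond order between the path's two ends; energies are electronic, at B3LYP-D3(BJ)/def2-SVP, in the gas phase, counted from the minimum at the reactant end of the path. The step has a barrier of 29.0 kcal/mol and a reaction energy of -1.2 kcal/mol. The saddle point has C6-C7 at 2.16 Å (bond order 0.53). At the saddle point the breaking bond has come 49% of its way; its class, 284 steps computed alike, has a median of 46%, with eight of ten from 44% to 50%: this step lies at the upper edge of that span, within a point of its end. These steps split at their median reaction energy, -6.2 kcal/mol: the more downhill half has its saddle points at a median of 45%, the other half at 47%: in this class the bonds have come less far at the saddle points of the more downhill steps; this step is of the less downhill half. Its class beside two others computed alike, in the order of their median reaction energies; each gives that median and the median of how far the bonds have come at the saddle points: a 1,3-dipolar cycloaddition of an azomethine imine to an alkene, 120 steps: -37.5 kcal/mol, 31%; a 6 pi electrocyclic ring closure, 174 steps: -22.7 kcal/mol, 40%; this step's class, 284 steps: -6.2 kcal/mol, 46%. Eight of ten or more of the steps of this step's class keep within 4 points of its median; allow for as much on a next step of the class; less far the more downhill that next step is. With the geometries unchanged, a better level, ωB97M-V/def2-TZVP, gives this step a barrier of 34.1 kcal/mol and a reaction energy of +5.3 kcal/mol. In electronic energy the path therefore ends above its start, not below. A path's ends need not be the lowest conformers: between the lowest located minima of the two sides, ωB97M-V/def2-TZVP gives an electronic reaction energy of +1.2 kcal/mol. At ωB97M-V/def2-TZVP the median reaction energy for this step's class would be about -1 kcal/mol in place of -6.2 kcal/mol.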